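In the reaction as drawn, `FC(F)(F)[C:2]1=[C:7](C(F)(F)F)[C@@:8]2(c3ccoc3)O[C@@H:9]1[CH:3]=[CH:4]2>>FC(F)(F)[C:2]#[C:7]C(F)(F)F.c1cc(-[c:8]2o[cH:9][cH:3][cH:4]2)co1`, trifluoromethyl groups sit on C2 and on C7, one each, and these two atoms share a double bond; bonded to them stand the bridgehead carbons, C8 bearing a furan ring and C9 bearing a hydrogen. The step drawn here, read from left to right, is a retro-Diels-Alder loss of an alkyne from a 7-oxanorbornadiene to a furan.

The reactant `FC(F)(F)[C:2]1=[C:7](C(F)(F)F)[C@:8]2(c3ccoc3)[CH:4]=[CH:3][C@H:9]1O2` is a bicycle with C8 and C9 as its bridgeheads. Three bridges join them: a single oxygen atom, the two-carbon unit of C2 and C7, and the two-carbon unit of C3 and C4, where C3 and C4 each bear one hydrogen. C7 is bonded to C8, and C2 is bonded to C9. In the other carbon bridge, C4 is bonded to C8 and C3 is bonded to C9, and the double bond of this bridge lies between C3 and C4. The six carbons C2, C7, C8, C4, C3 and C9 make a six-membered ring, and each carbon bridge closes a five-membered ring with the oxygen. The furan ring on C8 is attached through a carbon that has no bond to the oxygen of that ring.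

Two bonds break in this step: C8-C7 and C9-C2. C2-C7 rises to a triple bond, and this gives the alkyne `FC(F)(F)C#CC(F)(F)F`, with one trifluoromethyl group on each of its two triply bonded carbons. C8-C4 and C3-C9 each rise to a double bond, and C4-C3 drops to a single bond. The oxygen stays bonded to C8 and C9, and its five-membered ring with C3 and C4 is now the new furan ring of `[cH:3]1[cH:9]o[c:8](-c2ccoc2)[cH:4]1`, in which C8 bears the furan ring of the reactant and C9 bears its hydrogen.

Both barriers count from the reactant at its lowest located minimum, at B3LYP-D3(BJ)/def2-SVP in the gas phase, with geometries and harmonic frequencies of that level; in this class one molecule passes through the saddle point. Vibrations keep half a quantum each even at absolute zero: the zero-point energy; its change on the way to the saddle point goes into the barrier. 28.4 kcal/mol in electronic energy, 26.4 kcal/mol with zero-point energy: a correction of -2.0 kcal/mol. 196 reactions counted for the class: a median correction of -2.9 kcal/mol, four in five between -3.4 kcal/mol and -2.3 kcal/mol. Taking 2.9 kcal/mol off the electronic barrier of each of these reactions gave the one with zero-point energy to within 0.6 kcal/mol in at least four cases in five: the margin to keep. For this reaction the median correction gives 25.5 kcal/mol, the computed barrier 26.4 kcal/mol: a gap of 0.9 kcal/mol, outside the margin. On the same geometries the more reliable ωB97M-V/def2-TZVP gives this step an electronic barrier of 35.7 kcal/mol.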